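`C/[N:4]=[C:8](N)\[C:3](N)=[CH:9]\C>>C[N:4]1[C@@H:9](C)[C:3](N)=[C:8]1N` is the first reaction of this case, and `O=[C:10]1[NH:14][CH:2]=[CH:11][CH2:13]1>>[H]/[N:14]=[CH:2]/[CH:11]=[CH:13]\[CH:10]=O` is the second reaction. They share no molecule, and each is described from its drawing in turn.

The first reaction starts from `C/[N:4]=[C:8](N)\[C:3](N)=[CH:9]\C`, an open chain. N4 is an imine nitrogen that carries a methyl group and is doubly bonded to C8. C8 bears an amino group and is singly bonded to C3. C3 bears a second amino group and is doubly bonded to C9, which carries one hydrogen and a methyl group. The chain holds a carbon-nitrogen double bond and a carbon-carbon double bond joined through one single bond, with N4 and C9 at its two ends. The one new bond is C9-N4, which forms between these ends. C8-N4 drops to a single bond, C8-C3 rises to a double bond, and C3-C9 drops to a single bond. No bond breaks outright, and no atom leaves the molecule. The product `C[N:4]1[C@@H:9](C)[C:3](N)=[C:8]1N` is a four-membered ring with one double bond in it, between the two carbons that bear the amino groups. C9 now has four different neighbours, namely N4, C3, a methyl group and a hydrogen, and it is drawn as a stereocentre, which the starting chain did not have. At the saddle point the reacting atoms N4, C8, C3 and C9 form a ring of four atoms. Every hydrogen keeps the partner it had: three on each of the two methyl groups, two on each of the two amino groups and one on C9, which gives eleven bonds to hydrogen.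

The level is ωB97M-V/def2-TZVP on geometries from B3LYP-D3(BJ)/def2-SVP in the gas phase throughout; each barrier is counted from the minimum at the reactant end of the path. Zero-point and thermal terms come from a frequency calculation at B3LYP-D3(BJ)/def2-SVP, at 298.15 K. The first reaction's barrier in kcal/mol: electronic energy 57.6; with zero-point energy 55.9; enthalpy 55.6; free energy (harmonic, 1 atm) 56.5; free energy (low modes after Grimme, 1 M) 56.2.

The second reaction starts from `O=[C:10]1[NH:14][CH:2]=[CH:11][CH2:13]1`, a lactam with a five-membered ring. The ring runs from the carbonyl carbon C10 to the nitrogen N14, which carries one hydrogen. It goes on to C2 and C11, which are joined by a double bond and carry one hydrogen each, and then to C13, a methylene carbon that is bonded back to C10. H13 is one of the two hydrogens on C13. Five bonds to hydrogen can be counted off the drawing. C13-H13 breaks, C10-N14 breaks, and C10-H13 forms. The hydrogen goes from one ring carbon to its neighbour, the carbonyl carbon, and the amide bond of the ring is given up. C13-C11 rises to a double bond, C11-C2 drops to a single bond, and C2-N14 rises to a double bond. The product `[H]/[N:14]=[CH:2]/[CH:11]=[CH:13]\[CH:10]=O` is an open chain. It has an aldehyde group at C10, which now carries the former H13, a carbon-carbon double bond between C13 and C11, and an imine at the other end, where N14 keeps its hydrogen. Neither the aldehyde nor the imine was there at the start, and the ring is gone. At the saddle point the reacting atoms C10, N14, C2, C11, C13 and H13 form a ring of six atoms.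

The second reaction's barrier in kcal/mol: electronic energy 58.3; with zero-point energy 55.5; enthalpy 55.3; free energy (harmonic, 1 atm) 55.7; free energy (low modes after Grimme, 1 M) 55.7. From 1 atm to 1 M neither free-energy barrier moves: in each reaction one species becomes one saddle point. The low modes' treatment after Grimme moves the first reaction's barrier by -0.3 and the second's by 0.0 kcal/mol in the last step, apart from the standard state.

Read off the drawings, the two reactions run in opposite senses: one closes a ring from a chain, the other opens a ring into a chain. Both shift double bonds along a run of carbon and nitrogen atoms, and in both an imine stands on the open-chain side. In the first reaction N4 takes on a new bond to carbon. In the second reaction N14 gives up its bond to the carbonyl carbon. The chain that closes bears two amino groups and two methyl groups and holds no oxygen. The lactam has a carbonyl group and, besides it, only hydrogens on its ring atoms. The two cases are therefore unlike in many respects, and the drawings alone do not single out any one of them.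

On the count of molecules and the part played by hydrogen, in the second reaction a hydrogen is among the atoms whose bonds form or break, in the first reaction none is; both start from one molecule and end as one. For the closure of the diamino chain, the first reaction's zero-point step, -1.7 kcal/mol, lies between the first and the last tenth of the 2,894 reactions from one molecule with no hydrogen among the atoms whose bonds form or break, whose changing bonds close a ring of four: median -1.9, first and last tenth -3.3 and -0.8 kcal/mol. With H13 passing from C13 to C10, the second reaction's zero-point step, -2.8 kcal/mol, lies between the first and the last tenth of the 830 reactions from one molecule, where a hydrogen goes from carbon to carbon: median -3.7, first and last tenth -5.2 and -2.7 kcal/mol. Placing ring closure and ring opening next to each other, adding zero-point energy moves the second reaction's barrier by -2.8 and the first reaction's by -1.7 kcal/mol: the second reaction's step is the lower by 1.1 kcal/mol. Eleven bonds to hydrogen were counted in the chain and five in the lactam, and the first reaction has eleven modes above 2,500 cm-1 in the reactant and eleven at the saddle point; the second has five and four; in both the first count equals the number of bonds to hydrogen atoms. C13-H13 is the bond to hydrogen that breaks, and of the two zero-point steps the modes above 2,500 cm-1 give -0.4 in the first reaction and -4.3 kcal/mol in the second, 3.9 kcal/mol apart, the lower in the second reaction; all other modes together give -1.3 in the first and +1.5 kcal/mol in the second. Hydrogen transfer marks one partner of the pair, and, as in 79 of 100 pairs of this kind, the reaction with a hydrogen among the atoms whose bonds form or break has the lower zero-point step. The modes above 2,500 cm-1 are the stretches of the bonds to hydrogen; in the second reaction the hydrogen whose bond breaks has no such stretch at the saddle point, and that stretch's zero-point energy comes off the barrier. For the chain that closes and the ring that opens, in electronic energy and in free energy (low modes after Grimme, 1 M) alike the two barriers lie within 1.0 kcal/mol of each other.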